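Student: How high is the barrier for `C#[CH:4].C[N:8](O)[C:5](N)=O>>C#[C:4][N:8](C)O.N[CH:5]=O`, and what does its transition state look like?

Tutor: On seeing the structures, the forecaster pictured one exchange around a closed ring of four atoms. Let us name the players and read the drawing with care. Partner A is `C#[CH:4]`, which bears H4 and C4, and partner B is `C[N:8](O)[C:5](N)=O`, which bears C5 and N8. In partner A, C4 is an end carbon of a carbon-carbon triple bond, and it holds H4. In partner B, N8 carries a methyl group and a hydroxyl group and is joined to C5, a carbonyl carbon that also carries an amino group. The products are `C#[C:4][N:8](C)O`, where N8 now sits on C4, and `N[CH:5]=O`, where the former H4 now sits on C5. So two bonds form, C5-H4 and N8-C4, and two break, C4-H4 and N8-C5. The reacting atoms C4, H4, C5 and N8 make up the ring of four atoms at the transition state.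

Now follow the forecast. The forecaster expected this exchange between two neutral closed-shell molecules to be costly. It reasoned that H4 would have to travel through a geometry where it would be poorly bonded to both carbons. The forecaster argued that C4 would hold H4 tightly, since that carbon-hydrogen bond would be a strong one. The N8-C5 bond should be reinforced by delocalisation from nitrogen onto the carbonyl oxygen. The forecaster thought that the methyl and hydroxyl groups on N8 would add little help. The amino group on C5 should further stabilise the reactant amide. The forecaster judged that the products would have no strong stabilisation relative to the reactants, so that the exchange would be near thermoneutral or slightly uphill. The forecaster concluded that the transition state should sit roughly midway, with both carbon-nitrogen bonds partly developed. The forecaster guessed one definite height for the barrier. It also guessed definite distances at the saddle point, with N8-C4 still forming and N8-C5 stretched.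

Now to the calculation. What follows is electronic energy at B3LYP-D3(BJ)/def2-SVP in the gas phase wherever nothing else is named, with each barrier counted from the complex of the two partners. The exchange has to pass a 73.0 kcal/mol barrier in electronic energy above the complex of the two partners at B3LYP-D3(BJ)/def2-SVP in the gas phase. The blind forecast of 58.0 kcal/mol for the barrier in electronic energy above the complex of the two partners at B3LYP-D3(BJ)/def2-SVP in the gas phase was 15.0 kcal/mol too low. The path as a whole carries a 5.4 kcal/mol reaction energy in electronic energy between the minima at the two ends of the path at B3LYP-D3(BJ)/def2-SVP in the gas phase.

The lengths come next, bond by bond. For the new bond between the two partners, the product end of the path shows N8-C4 at 1.34 Å at the product end of the path, and the transition state shows N8-C4 at 1.45 Å at the transition state. The forecast of 2.00 Å for N8-C4 was 0.55 Å too long. For the bond that partner B gives up, the reactant end of the path shows N8-C5 at 1.37 Å at the reactant end of the path, and the transition state shows N8-C5 at 1.78 Å at the transition state. The forecast of 1.80 Å for N8-C5 was 0.02 Å too long, which counts as a hit. Then comes the atom in transit. The transition state places H4 between its two carbons with C4-H4 at 1.34 Å and C5-H4 at 1.50 Å.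

What remains is the look of the saddle point as a whole, and for that we need a measure of how far each bond has come. By bond order is meant the Wiberg bond order in the IAO basis, by charge the IAO charge. Between the frontier orbitals of the two partners, the gap from the HOMO of partner A to the LUMO of partner B, 8.6 eV, is larger than the gap from the HOMO of partner B to the LUMO of partner A, 7.0 eV. Looking at the partners as wholes, partner B has given up 0.19 e of charge at the transition state, and partner A has taken up 0.19 e of charge at the transition state. The two bonds at N8 carry an N8-C4 bond order of 0.93 at the transition state and an N8-C5 bond order of 0.54. The two bonds at H4 carry a C4-H4 bond order of 0.47 and a C5-H4 bond order of 0.36. Turning those figures into progress, N8-C4 has made 78% of its change in bond order, and N8-C5 has made 53% of its change in bond order. At the hydrogen, C4-H4 has made 49% of its change in bond order, and C5-H4 has made 40% of its change in bond order. On average the four forming and breaking bonds stand at 55% of their change in bond order. The blind forecast that the transition state would be central holds: the saddle point is central. B3LYP-D3(BJ)/def2-SVP puts this step's barrier too low: on the same geometries ωB97M-V/def2-TZVP gives 81.8 kcal/mol.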